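A: The forecaster saw the structures, the bonds that change, the level and the medium, and no number of the calculation. The step as drawn: `COc1c(O)c(cc(c1)C[C@H]1CO[C@@H]([C@H]1CO)[c:7]1[cH:5][c:8](c(cc1)O)OC)OC.[CH3:4]>>c1c(c(O)c(OC)cc1C[C@H]1CO[C@H]([C:7]2C=CC(O)=[C:8](OC)[C@H:5]2[CH3:4])[C@H]1CO)OC`. In kind, the step is an addition of a small carbon radical to a ring carbon of a six-membered aromatic ring.

B: What can be read off the drawing?

A: The substrate has two six-membered aromatic rings. The reacting one carries a methoxy group on C8 and, on C7, a five-membered ring holding one oxygen. C5 bears a hydrogen and lies between C7 and C8. C4 is the carbon of the methyl radical. C5-C4 forms, and nothing is drawn as breaking. In the product C5 holds both the methyl and its hydrogen, and the radical centre is drawn at C7.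

B: How high should the barrier be, seen from there?

A: The forecaster reasoned that the cost would lie in giving up the aromatic ring, partly repaid by the new bond. It thought that spin on C7 and C8 would stabilise the adduct slightly and trim the barrier.

B: And the groups flanking C5?

A: The forecaster expected slight hindrance from the ring at C7, but that penalty should stay small. All this should leave the barrier close to that of plain benzene.

B: And the forming bond?

A: The forecaster reasoned that an exothermic addition should have an early transition state, with C5-C4 long.

B: Now the calculation. What are its terms?

A: For the energies, numbers mean gas-phase electronic energy, measured from the separated molecules. Both geometries and energies were obtained with OrbMol v2, a neural network potential.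

B: How high does the barrier lie, then?

A: The methyl radical meets a barrier of 7.0 kcal/mol at C5. The blind guess of 7.5 kcal/mol for the barrier lies 0.5 kcal/mol over the calculated value. The path was followed from a single starting conformer.

B: And the energy between the two sides?

A: The step has a -16.9 kcal/mol reaction energy, between the separated, relaxed molecules of the two sides.

B: What do the ring bonds at C5 look like?

A: The reactant has C5-C7 measuring 1.39 Å at the path's start and C8-C5 measuring 1.38 Å at the path's reactant end. The transition state shows C5-C7 of length 1.42 Å in the transition structure and C8-C5 measuring 1.41 Å in the transition state. The product has C5-C7 at 1.50 Å at the end of the path and C8-C5 measuring 1.49 Å at the path's product end.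

B: And the new bond?

A: The product carries C5-C4 measuring 1.55 Å at the product end of the path. The transition state has a C5-C4 distance of 2.15 Å in the transition state. The forecast of 2.27 Å for C5-C4 is 0.12 Å longer than the calculated value. The potential approximates ωB97M-V with def2-TZVPD. One shift fitted to DFT on related steps raised the energy of the separated reactants by four tenths of a kcal/mol.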